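`[CH:2]#[N+:6][CH2-:5].N#CC[CH:3]=[CH2:4]>>N#CC[C@@H:3]1[CH2:5][N:6]=[CH:2][CH2:4]1`

`[CH:2]#[N+:6][CH2-:5].COC(=O)O[CH:3]=[CH2:4]>>COC(=O)O[C@H:3]1[CH2:5][N:6]=[CH:2][CH2:4]1`

One class holds both reactions shown: taken from left to right as drawn, either one is a 1,3-dipolar cycloaddition of a nitrile ylide to an alkene.

Same in both the cyanomethyl member and the methoxycarbonyloxy member: the left-hand side holds two molecules, and the right-hand side holds one. The two on the left are the nitrile ylide, with terminal carbon C2, nitrogen N6 and methylene end C5, and an alkene with carbons C3 and C4. The ylide carries a formal plus on N6 and a formal minus on C5; the right-hand side carries no formal charges. The molecule on the right has a ring of five atoms. Going round it: C3, C5, N6, C2, C4. For both members, C2-C4 forms and C5-C3 forms. C4-C3 drops to a single bond. The ylide's carbon-nitrogen triple bond is drawn as a double bond in the ring. No bonded pair of atoms on the left comes apart on the right. The one changed group: the cyanomethyl member has a methylene carrying a cyano group, and the methoxycarbonyloxy member has an oxygen joined to a carbonyl carbon that carries a methoxy group. On each side of each reaction the group sits directly on C3, an atom whose bonds change: an alkene carbon on the left, a ring carbon on the right.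

Right-hand side less left-hand side, taken between the separate, relaxed molecules of the two sides: that is either member's reaction energy; only the level changes; the reaction energies stay electronic and in the gas phase; the four numbers rest on the structures optimised at B3LYP-D3(BJ)/def2-SVP; a difference of 1.0 kcal/mol or less is too close to call; above that, the lower reaction energy is the more negative or less positive one. The cyanomethyl member has a reaction energy of -73.7 kcal/mol at M06-2X/def2-TZVP, the methoxycarbonyloxy member one of -74.7 kcal/mol, 1.0 kcal/mol from each other: no lower member is named. Taken at ωB97M-V/def2-TZVP, the reaction energy is -76.9 kcal/mol in the cyanomethyl member's case and -78.2 kcal/mol in the methoxycarbonyloxy member's; the methoxycarbonyloxy member's reaction energy is the lower of the two, by 1.3 kcal/mol. On paper, the methoxycarbonyloxy member's reaction forwards and the cyanomethyl member's backwards add up to an exchange, whose energy is the methoxycarbonyloxy member's reaction energy less the cyanomethyl member's. Putting ωB97M-V/def2-TZVP in place of M06-2X/def2-TZVP shifts the cyanomethyl member's reaction energy by -3.2 kcal/mol and the methoxycarbonyloxy member's by -3.5 kcal/mol; with its sign, the difference is -1.0 kcal/mol before and -1.3 kcal/mol after the change, 0.3 kcal/mol apart. For this class the count runs over 328 pairs, which draw on 315 reactions: signs aside, the median is 3.7 kcal/mol for a reaction energy's shift and 0.2 kcal/mol for a difference's change, and 0.4 kcal/mol bounds the change in eight pairs out of ten; ranking is possible at M06-2X/def2-TZVP for 211 pairs: at ωB97M-V/def2-TZVP the ranking comes out the same in 201, opposite in none, too close to call in 10; this pair was itself counted for the class. For one more pair from the class, estimate the difference at ωB97M-V/def2-TZVP by the one at M06-2X/def2-TZVP; eight times out of ten the two lie within 0.4 kcal/mol; in 201 of the 211 ranked pairs the lower member stays the same; single reaction energies are shifted at least twice as much, 3.7 kcal/mol against 0.2 kcal/mol in the median; whether either level is right in itself, these counts do not say. The rule, applied to this pair, misses by 0.3 kcal/mol, within the 0.4 kcal/mol allowed; and a ranking is possible at ωB97M-V/def2-TZVP (the methoxycarbonyloxy member lower) but not at M06-2X/def2-TZVP.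

How often such an estimate holds was counted on some computed cases of the class; for further cases it may hold less often.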